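Both partners carry their substituents at one end only. In the dipole `FC(F)(F)[C:1]#[N+:8][O-:2]` the trifluoromethyl group sits on C1, which is joined through N8 to the terminal oxygen O2. In the alkene `C[C:4](F)=[CH2:7]` the carbon C4 bears both a methyl group and a fluorine atom, while C7 is an unsubstituted methylene end. Two orientations of the addition can be drawn from these structures, and each closes a ring of five atoms.

On the substituted carbon at oxygen path, C1-C7 forms and O2-C4 forms, giving `C[C@:4]1(F)[CH2:7][C:1](C(F)(F)F)=[N:8][O:2]1`. On the substituted carbon at carbon path, C1-C4 forms and O2-C7 forms, giving `C[C@]1(F)CON=C1C(F)(F)F`. In the first product the carbon with methyl and fluorine stands next to the ring oxygen. In the second it stands next to the ring carbon that holds the trifluoromethyl group.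

The forecaster reasoned that the trifluoromethyl group would make the dipole the electrophilic partner, so that the filled orbital of the alkene and the empty orbital of the dipole should govern the orientation. It reasoned that the empty orbital should weigh on the carbon end of the dipole, and that the filled orbital of the alkene should weigh on the methylene end. The forecaster argued that the substituted alkene carbon would find an easier approach to the slender oxygen end than to the carbon carrying the trifluoromethyl group. It thought that a partial positive charge on the substituted carbon would be supported by methyl and fluorine. The forecaster expected that the substituted carbon at oxygen path would have the lower barrier, by a clear but not enormous margin.

As to convention, what follows is electronic energy at ωB97M-V/def2-TZVP on geometries from B3LYP-D3(BJ)/def2-SVP in the gas phase wherever nothing else is named, with each barrier counted from the separated molecules. On the question of orientation, the blind forecast that the substituted carbon at oxygen path would have the lower barrier holds: the barrier in electronic energy above the separated molecules at ωB97M-V/def2-TZVP//B3LYP-D3(BJ)/def2-SVP in the gas phase on the substituted carbon at carbon path, 17.4 kcal/mol, is higher than that on the substituted carbon at oxygen path, 12.4 kcal/mol. For the size of the separation, the blind forecast of 3.0 kcal/mol for the gap by which the substituted carbon at oxygen path would lie below the other, both barriers taken in electronic energy above the separated molecules at ωB97M-V/def2-TZVP//B3LYP-D3(BJ)/def2-SVP in the gas phase, came out 2.0 kcal/mol too small, which counts as a hit.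

Stated directly from the two saddle points, the barrier in electronic energy above the separated molecules at ωB97M-V/def2-TZVP//B3LYP-D3(BJ)/def2-SVP in the gas phase of the substituted carbon at oxygen path lies 5.0 kcal/mol below that of the substituted carbon at carbon path. Accordingly, the substituted carbon at oxygen path is favoured over the substituted carbon at carbon path, of the paths computed. The products differ as well: the reaction energy in electronic energy between the separate, relaxed molecules of the two sides at ωB97M-V/def2-TZVP//B3LYP-D3(BJ)/def2-SVP in the gas phase on the substituted carbon at carbon path, -52.4 kcal/mol, is higher than that on the substituted carbon at oxygen path, -63.7 kcal/mol.

What distinguishes the two transition states? For the quantities that follow, the bond orders are of Wiberg's kind, in the IAO basis and the charges are IAO charges, at B3LYP-D3(BJ)/def2-SVP. On position along the path, the transition state is early in both paths. In the optimised saddle point of one orientation, C1-C7 has covered 28% of the way to its product bond order at the transition state of the substituted carbon at oxygen path, and O2-C4 has covered 15% of the way to its product bond order. In the other orientation, C1-C4 has covered 31% of the way to its product bond order at the transition state of the substituted carbon at carbon path, and O2-C7 has covered 25% of the way to its product bond order.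

The charges on the two ends of the dipole can be set side by side. At the carbon end, the charge on C1 at the transition state of the substituted carbon at carbon path, -0.07 e, and that at the transition state of the substituted carbon at oxygen path, -0.05 e, are about the same. At the oxygen end, the charge on O2 at the transition state of the substituted carbon at carbon path, -0.26 e, is more positive than that at the transition state of the substituted carbon at oxygen path, -0.31 e. Does the charge on O2 go along with the barrier in this pair?

In this pair the lower barrier in electronic energy above the separated molecules at ωB97M-V/def2-TZVP//B3LYP-D3(BJ)/def2-SVP in the gas phase goes with the more negative charge on O2 at the transition state.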